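`Fc1ccccc1[S@@:1]([S:2][CH3:6])=[O:4]`

Groups at the reacting atoms first: S1 bears an ortho-fluorophenyl ring and the oxygen O4, and its third partner is S2, which in turn bears a methyl group through C6. The fluorine stands on the ring carbon next to the one bonded to S1. The step as drawn: `Fc1ccccc1[S@@:1]([S:2][CH3:6])=[O:4]>>[CH2:6]=[S:2].Fc1ccccc1[S:1][OH:4]`. The left side is one molecule, `[CH3:6][S:2][S@@:1](=[O:4])c1ccccc1F`. The right side has two: `[CH2:6]=[S:2]`, made of C6, S2 and two hydrogens, and `[OH:4][S:1]c1ccccc1F`, which holds the fluorophenyl ring, S1, O4 and H6. The step drawn here, read from left to right, is a syn elimination of a thiosulfinate over five centres, giving a thiocarbonyl compound and a sulfenic acid.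

On the left, H6 is one of the three hydrogens on C6, and O4 is a terminal oxygen with no hydrogen on it. Read along the bonds, H6, C6, S2, S1 and O4 make an open chain, and its two ends are the pair joined on the right. The H6-O4 bond is new on the product side. The H6-C6 bond and the S2-S1 bond are gone. C6-S2, drawn single in the reactant, rises to a double bond in the thiocarbonyl compound. The sulfur-oxygen bond at S1 is drawn double on the left and single on the right, where O4 is a hydroxyl oxygen. S1 carries a stereo mark on the left and none on the right.

The class is one in which one molecule becomes two; the geometries, the harmonic frequencies and the energies all come from one level, B3LYP-D3(BJ)/def2-SVP in the gas phase; each reaction energy is the difference between the separate, relaxed molecules of the two sides: what the product side has, less what the reactant side has. For this step the calculation gives a reaction energy of 20.3 kcal/mol in electronic energy and of 17.7 kcal/mol with zero-point energy: its correction is -2.6 kcal/mol. Every vibration keeps some energy even at absolute zero, its zero-point energy; where one molecule splits, some of its vibrations turn into translation and rotation of the two parts, which takes from the product side's zero-point energy. Class aside, over 8,144 computed steps in which one molecule becomes two, none larger than 24 non-hydrogen atoms, the middle one of the corrections is -3.8 kcal/mol; four in five stay between -5.0 kcal/mol and -2.4 kcal/mol; where no class is known, take 3.8 kcal/mol off the electronic reaction energy and keep a margin of 1.4 kcal/mol. For the 83 steps counted in this class alone the correction has a median of -2.5 kcal/mol and spans -2.8 kcal/mol to -2.0 kcal/mol in four cases of five; this step lies inside that range. The reaction energy with zero-point energy of a further step of this class is estimated by its electronic reaction energy less 2.5 kcal/mol, the margin being 0.5 kcal/mol, as far as that range reaches from the median; neither margin says how accurate a reaction energy is at this level: each measures the spread of the correction. On this step the coarser rule gives 16.5 kcal/mol against 17.7 kcal/mol computed: 1.2 kcal/mol apart, inside the coarser rule's margin of 1.4 kcal/mol. By the class's median, 20.3 kcal/mol less 2.5 kcal/mol, the estimate for this step is 17.8 kcal/mol: a gap of 0.1 kcal/mol to the computed 17.7 kcal/mol, inside the class's margin of 0.5 kcal/mol; the nearer estimate is the class's.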